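`C[C:2]#[N+:9][O-:6].c1coc([CH:1]=[O:3])n1>>C[C:2]1=[N:9][O:6][C@@H:1](c2ncco2)[O:3]1`

`[CH:2]#[N+:9][O-:6].c1coc([CH:1]=[O:3])n1>>c1coc([C@H:1]2[O:6][N:9]=[CH:2][O:3]2)n1`

The two reactions drawn here belong to one class: read from left to right, each is a 1,3-dipolar cycloaddition of a nitrile oxide to a carbonyl group.

One group differs between the two drawings: the methyl member has a methyl group on C2 of the nitrile oxide, and the hydrogen member has a plain hydrogen there. That position is a reacting atom: C2 gains a bond in the reaction. The rest of the nitrile oxide is the same in both, with C2 triply bonded to N9, which carries the positive charge, and N9 bonded to O6, which carries the negative charge. The partner is also the same: an aldehyde whose carbonyl carbon C1, double-bonded to O3, is attached to an oxazole ring at the carbon between the ring nitrogen and the ring oxygen. In both members two new bonds form, C2-O3 and O6-C1, and no bond breaks outright. C2-N9 drops to a double bond, and O3-C1 drops to a single bond. Each product is a five-membered ring running C2, N9, O6, C1, O3. In that ring C1 carries its hydrogen and the oxazole ring, while C2 carries the methyl group in the methyl member's product and a hydrogen in the hydrogen member's product.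

The two barriers have one kind of zero: the separated molecules; every barrier below is an electronic energy in the gas phase; the energies at both levels rest on the geometries optimised at B3LYP-D3(BJ)/def2-SVP; two barriers that lie 1.0 kcal/mol or less apart count as too close to call. At M06-2X/def2-TZVP, the methyl member has a barrier of 13.5 kcal/mol and the hydrogen member one of 18.0 kcal/mol: the methyl member has the lower one, by 4.5 kcal/mol. At ωB97M-V/def2-TZVP the barrier is 10.0 kcal/mol for the methyl member and 15.2 kcal/mol for the hydrogen member: the methyl member has the lower one, by 5.2 kcal/mol. The change from M06-2X/def2-TZVP to ωB97M-V/def2-TZVP moves the methyl member's barrier by -3.5 kcal/mol and the hydrogen member's by -2.8 kcal/mol; the gap between the two, counted as the hydrogen member's barrier less the methyl member's, changes from +4.5 kcal/mol to +5.2 kcal/mol, by 0.7 kcal/mol. With 41 pairs of 41 reactions of this class counted, the same change of level moves a barrier by 3.0 kcal/mol in the median and a pair's gap by 0.7 kcal/mol, sizes without sign; eight of ten gaps move by 0.8 kcal/mol or less; among the 33 pairs with a called gap at M06-2X/def2-TZVP the order is the same at ωB97M-V/def2-TZVP for 33, the other way round for none and too close to call for none; this pair is one of those counted. With a further pair of the class in view, the gap at M06-2X/def2-TZVP carries over to ωB97M-V/def2-TZVP as it is, within 0.8 kcal/mol in eight cases of ten; a barrier by itself moves by 3.0 kcal/mol in the median, at least twice as far as a gap (0.7 kcal/mol); these numbers leave aside how near either level comes to the truth. This pair's own move of the gap, 0.7 kcal/mol, lies within the 0.8 kcal/mol of eight in ten; the order of the two holds, with the methyl member the lower at M06-2X/def2-TZVP as at ωB97M-V/def2-TZVP.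

How often such an estimate holds was counted on some computed cases of the class; for further cases it may hold less often.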